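`C[C:2](=[CH2:1])[C:3](F)=[CH2:4].COC[CH:9]=[O:7]`

Start with what you can see in the drawing. The diene `[CH2:1]=[C:2](C)[C:3](=[CH2:4])F` has a methyl group on C2 and a fluorine on C3, and its two methylene ends are C1 and C4. Its partner is an aldehyde, with the carbonyl carbon C9 double-bonded to O7. Written for one member, the reaction is `C[C:2](=[CH2:1])[C:3](F)=[CH2:4].COC[CH:9]=[O:7]>>COC[C@H:9]1[CH2:1][C:2](C)=[C:3](F)[CH2:4][O:7]1`. Which bonds must change? C1-C9 and C4-O7 form, a ring of six atoms closes, C2-C3 rises to a double bond, and C1-C2, C3-C4 and C9-O7 drop to single bonds.

What do we vary? One group, the one on C9. In the methyl member that group is methyl, in the aldehyde `C[CH:9]=[O:7]`; in the methoxymethyl member it is methoxymethyl, in the aldehyde `COC[CH:9]=[O:7]`. It sits directly on an atom that gains a bond, and the ether oxygen of the methoxymethyl group stands one carbon away from C9.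

What would you predict from these structures alone? The forecaster reasoned that the ether oxygen would draw electron density away from C9. It expected this to make the carbonyl a better acceptor, while a methyl group should do the opposite. The longer group should also bring a penalty in the transition state, and the forecaster thought that penalty would temper the gain. It concluded that the methoxymethyl member would have the lower barrier, with the gap held down by that penalty.

Unless something else is named, an energy here is an electronic energy at ωB97M-V/def2-TZVP on geometries from B3LYP-D3(BJ)/def2-SVP in the gas phase, and a barrier is counted from the separated molecules. The blind forecast that the methoxymethyl member would have the lower barrier holds: the barrier in electronic energy above the separated molecules at ωB97M-V/def2-TZVP//B3LYP-D3(BJ)/def2-SVP in the gas phase for the methyl member, 28.9 kcal/mol, is higher than that for the methoxymethyl member, 23.8 kcal/mol. Now the size of the effect. The barrier in electronic energy above the separated molecules at ωB97M-V/def2-TZVP//B3LYP-D3(BJ)/def2-SVP in the gas phase of the methoxymethyl member lies 5.1 kcal/mol below that of the methyl member. The blind forecast of 1.5 kcal/mol for the gap by which the methoxymethyl member would lie below the other, both barriers taken in electronic energy above the separated molecules at ωB97M-V/def2-TZVP//B3LYP-D3(BJ)/def2-SVP in the gas phase, came out 3.6 kcal/mol too small.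

Now open each transition state. Bond orders are Wiberg bond orders in the IAO basis, at B3LYP-D3(BJ)/def2-SVP. The varied group stands on C9. The bond to ask about next is C1-C9. C1-C9 at the transition state of the methoxymethyl member, 1.95 Å, is shorter than that bond at the transition state of the methyl member, 1.99 Å. What about the other new bond, C4-O7? C4-O7 at the transition state of the methoxymethyl member, 2.12 Å, is longer than that bond at the transition state of the methyl member, 2.06 Å. Within each member, how do the two bonds compare? At the transition state of the methoxymethyl member, C4-O7 is less advanced than C1-C9, and at the transition state of the methyl member, C1-C9 is further along than C4-O7. Set the members side by side and the two members are about the same in the share of its change in bond order that C1-C9 has made and the share of its change in bond order that C4-O7 has made, all at the transition state.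

And where on the path does the saddle point stand? The transition state is central in both members. Where does the step end? The reaction energy in electronic energy between the separate, relaxed molecules of the two sides at ωB97M-V/def2-TZVP//B3LYP-D3(BJ)/def2-SVP in the gas phase for the methoxymethyl member, -28.3 kcal/mol, is lower than that for the methyl member, -26.3 kcal/mol. You can also read the two barriers with the method that supplied the geometries. The barrier in electronic energy above the separated molecules at B3LYP-D3(BJ)/def2-SVP in the gas phase for the methyl member, 23.1 kcal/mol, is higher than that for the methoxymethyl member, 17.9 kcal/mol.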